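`c1cn([C@@H]2CC[C@@H](O2)CO)c(=O)n[c:3]1[NH:2][C:4]([C:5]1=CN(C=C[CH2:1]1)C)=[O:6]`

A: A dihydropyridine ring with a methyl group on its nitrogen carries a carbonyl group at C5, and this carbonyl joins through N2 to a pyrimidinone ring, whose far ring nitrogen holds a tetrahydrofuran ring with a hydroxymethyl arm: `c1cn([C@@H]2CC[C@@H](O2)CO)c(=O)n[c:3]1[NH:2][C:4]([C:5]1=CN(C=C[CH2:1]1)C)=[O:6]`.

B: Which part moves, and what sits on it?

A: What happens here is a rotation about the bond from carbon to nitrogen in an N-aryl amide. C4 carries O6 and C5, while N2 carries C3 and H2. C5 lies in the dihydropyridine ring between C1, a ring methylene, and a ring carbon joined to it by a double bond. C3 lies in the pyrimidinone ring between a ring nitrogen and a ring carbon bearing hydrogen.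

B: Where do the shapes and energies come from?

A: The neural network potential OrbMol v2 gave both geometries and energies.

B: The drawing leaves several things open. Which group faces O6 at each end, and how far does the turn go?

A: The side of O6 is held by C3 at the start and by H2 at the end. The dihedral angle O6-C4-N2-C3 passes from about -10° at the start to -71° at the saddle point and to about -140° at the end. At the transition state the torsion O6-C4-N2-H2 comes to 77°; it is about 165° at the start and about 20° at the end. At the saddle point C3 and H2 straddle the carbonyl plane and lean toward O6.

B: What happens to the turning bond itself, and does N2 keep its three bonds in one plane?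

A: At the transition state C4-N2 stands at 1.45 Å; it is 1.39 Å at the start and 1.41 Å at the end. At the start the angle sum at N2 is 360°, at the saddle point about 350°, at the end 357°.

B: Does the dihydropyridine ring stay out of the motion, or does its link to the carbonyl group join in?

A: C5-C4 turns as well on the way. The twist about C5-C4 (zero when flat) moves from about 20° through about 0° in the transition structure to about 20°. C4-C5 runs from 1.48 Å at the start to 1.45 Å at the saddle point and to 1.47 Å at the end.

B: How far can we trust the source?

A: OrbMol v2 approximates ωB97M-V in def2-TZVPD.

B: On what scale do we read the energies, and what does the crossing cost?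

A: Energies are gas-phase electronic energy, counted from the starting minimum. The path passes over a saddle point 7.8 kcal/mol above the start. The barrier belongs to a single starting conformer.

B: Where does the path finish, and what separates the final form from the top?

A: Counted from the start, the final form is 4.2 kcal/mol higher. That leaves a barrier of 3.6 kcal/mol for the way back.

B: Did we follow every route across?

A: Only one of the two ways over the top was followed.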